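`[CH:1]#[N+:7][O-:5].CC[C:8]#[C:4]C(=O)OC`

An ethyl group on C8 and a methyl ester group on C4 flank the triple bond of the alkyne, and on the other partner C1 carries a single hydrogen: `[CH:1]#[N+:7][O-:5].CC[C:8]#[C:4]C(=O)OC>>CC[c:8]1[cH:1][n:7][o:5][c:4]1C(=O)OC`. The step drawn here, read from left to right, is a 1,3-dipolar cycloaddition of a nitrile oxide to an alkyne. The nitrile oxide `[CH:1]#[N+:7][O-:5]` is a chain of three heavy atoms, C1, N7 and O5, with a formal positive charge on N7 and a formal negative charge on O5. The alkyne `CC[C:8]#[C:4]C(=O)OC` has no hydrogen on either of its two triple-bonded carbons. The drawing pairs the ends of the two molecules in one way: C1-C8 forms between the carbon end of the nitrile oxide and the ethyl-bearing alkyne carbon, and O5-C4 forms between the oxygen end and the ester-bearing alkyne carbon. At the saddle point the reacting atoms form a ring of five atoms. The triple bonds C1-N7 and C8-C4 of the reactants stand in the product as ring bonds. The product `CC[c:8]1[cH:1][n:7][o:5][c:4]1C(=O)OC` is an isoxazole, drawn without formal charges, in which the two substituted ring carbons, C8 and C4, are neighbours and C1 stands next to N7. The barriers told here are electronic energies, all at B3LYP-D3(BJ)/def2-SVP; a barrier is counted from the separated molecules; the structures are the gas-phase ones throughout, and a solvent model is laid on them in single-point calculations. This step's barrier is 11.8 kcal/mol in the gas phase and 12.4 kcal/mol in a conductor-like polarizable continuum model of toluene; the shift with the change of medium is +0.6 kcal/mol. Across the 285 steps counted in this class, the median shift of the barrier is +1.1 kcal/mol; eight of ten lie between +0.6 kcal/mol and +1.6 kcal/mol; this step, itself counted, lies at the lower edge of that span. If a further step of this class is in question, add 1.1 kcal/mol to its barrier in the gas phase to estimate the one in the conductor-like model of toluene, in most cases within 0.5 kcal/mol, the span's greatest distance from the median; what the margin covers is the shift's spread among the counted steps, not a model's error. With this step's own numbers the rule reads 11.8 kcal/mol plus 1.1 kcal/mol, or 12.9 kcal/mol; computed in the conductor-like model of toluene, the barrier is 12.4 kcal/mol; the two lie 0.5 kcal/mol apart, inside the margin; with nothing added the gap would be 0.6 kcal/mol.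

How often such an estimate holds was counted on some computed cases of the class; for further cases it may hold less often.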